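`[H]/N=[C:5](/C/C(CO)=N\[H])[O:8][C-:7]=[NH2+:2]`

Three atoms make up the ring in which the bonds change at the saddle point: C5, O8 and C7. What has to be known about them at the start? In the reactant `[H]/N=[C:5](/C/C(CO)=N\[H])[O:8][C-:7]=[NH2+:2]` the imine carbon C5 carries O8, and O8 carries C7, drawn with a negative formal charge and a double bond to the positively charged nitrogen N2. In the product `[H]/N=[C:5](/C/C(CO)=N\[H])[C:7](=[O:8])[NH2:2]` C5 is attached to C7 directly. C7-C5 forms and C5-O8 breaks. C7-O8 rises to a double bond, and C7-N2 drops to a single bond. The carbon chain on C5, with its second imine group and its hydroxymethyl end, is drawn alike on both sides of the arrow. So the step is a shift of C5 from oxygen to the neighbouring carbon, and it leaves an amide group behind.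

How high is the saddle point of such a shift, and how much does the answer depend on the level that is asked? A convention comes ahead of any energy: unless something else is named, an energy here is an electronic energy at B3LYP-D3(BJ)/def2-SVP in the gas phase, and a barrier is counted from the minimum at the reactant end of the path. The saddle point and the two minima beside it were optimised at that level, and the other levels are single points on those structures.

What does the geometry's own level say of the climb? It yields a barrier in electronic energy above the minimum at the reactant end of the path at B3LYP-D3(BJ)/def2-SVP in the gas phase that comes to 27.7 kcal/mol. Where does the path end? The calculation finds a reaction energy in electronic energy between the minima at the two ends of the path at B3LYP-D3(BJ)/def2-SVP in the gas phase that comes to -42.8 kcal/mol.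

What is left when the level is B3LYP/def2-SVP? The result is a barrier in electronic energy above the minimum at the reactant end of the path at B3LYP/def2-SVP//B3LYP-D3(BJ)/def2-SVP in the gas phase that comes to 27.2 kcal/mol. As for the size of that change, in electronic energy in the gas phase, the change from B3LYP-D3(BJ)/def2-SVP to B3LYP/def2-SVP//B3LYP-D3(BJ)/def2-SVP moves the barrier, counted from the minimum at the reactant end of the path, by 0.4 kcal/mol, which counts as about the same. For the two ends of the path one gets a reaction energy in electronic energy between the minima at the two ends of the path at B3LYP/def2-SVP//B3LYP-D3(BJ)/def2-SVP in the gas phase that comes to -40.8 kcal/mol.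

And at M06-2X/def2-TZVP? Here the shift of C5 has a barrier in electronic energy above the minimum at the reactant end of the path at M06-2X/def2-TZVP//B3LYP-D3(BJ)/def2-SVP in the gas phase that comes to 29.0 kcal/mol. The energy between the two minima is a reaction energy in electronic energy between the minima at the two ends of the path at M06-2X/def2-TZVP//B3LYP-D3(BJ)/def2-SVP in the gas phase that comes to -38.7 kcal/mol. Set against the starting level, in electronic energy in the gas phase, the change from B3LYP-D3(BJ)/def2-SVP to M06-2X/def2-TZVP//B3LYP-D3(BJ)/def2-SVP raises the barrier, counted from the minimum at the reactant end of the path, by 1.3 kcal/mol.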